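Notes to self, starting from the drawing: `C[C:8]1(C)[CH:1]=[C:5](C2CC2)[CH:4]=[CH:3][S:6]1>>C[C:8](C)=[CH:1]/[C:5](C1CC1)=[CH:4]\[CH:3]=[S:6]`. Two methyl groups sit on C8, the saturated ring carbon, and C8 is bonded to S6 and to C1. C1 carries one hydrogen and is doubly bonded to C5. C5 carries the cyclopropyl group and is singly bonded to C4. C4 and C3 each carry one hydrogen and share the other ring double bond, and C3 is bonded to S6. The ring as drawn has six atoms: five carbons and the sulfur.

The step drawn here, read from left to right, is a six-electron ring opening of a 2H-thiopyran, in which the bond from sulfur to the saturated ring carbon breaks, to an open-chain thiocarbonyl compound with a cis middle double bond.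

Reading across the arrow, S6-C8 breaks. C8-C1 rises to a double bond, and that double bond carries the two methyl groups at its C8 end. C1-C5 drops to a single bond. C5-C4 rises to a double bond, with the cyclopropyl group on C5. C4-C3 drops to a single bond, and S6-C3 rises to a double bond, leaving sulfur at the end of the chain.

The structures of the reactant, the saddle point and the product come from optimisation at B3LYP-D3(BJ)/def2-SVP. The two other levels, B3LYP/def2-SVP and B3LYP-D3(BJ)/6-31G(d), are single points on those structures. What does each of them do to the barrier of this one saddle point? What does each do to the energy between the ring and the open chain?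

Unless something else is named, an energy here is an electronic energy at B3LYP-D3(BJ)/def2-SVP in the gas phase and a barrier is counted from the reactant at its lowest located minimum. Take the level with the same basis set to begin with. In electronic energy in the gas phase, the change from B3LYP-D3(BJ)/def2-SVP to B3LYP/def2-SVP//B3LYP-D3(BJ)/def2-SVP moves the barrier, counted from the reactant at its lowest located minimum, by 0.0 kcal/mol: the two values count as about the same. Now the level with the other basis set. In electronic energy in the gas phase, the change from B3LYP-D3(BJ)/def2-SVP to B3LYP-D3(BJ)/6-31G(d)//B3LYP-D3(BJ)/def2-SVP moves the barrier, counted from the reactant at its lowest located minimum, by 0.9 kcal/mol: the two values count as about the same.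

For opening this ring, keeping the structures of the saddle point and of the minima on both sides as B3LYP-D3(BJ)/def2-SVP gave them, the barrier in electronic energy above the reactant at its lowest located minimum in the gas phase is 21.2 kcal/mol at B3LYP-D3(BJ)/def2-SVP, 21.2 kcal/mol at B3LYP/def2-SVP and 20.3 kcal/mol at B3LYP-D3(BJ)/6-31G(d).

Now the two ends of the step, the ring and the open chain. Opening the ring comes with a 13.1 kcal/mol reaction energy at B3LYP-D3(BJ)/def2-SVP in the gas phase, in electronic energy, between the reactant and the product, each at its lowest located minimum. The next entry for these two ends is a 10.6 kcal/mol reaction energy at B3LYP/def2-SVP//B3LYP-D3(BJ)/def2-SVP in the gas phase, in electronic energy, between the reactant and the product, each at its lowest located minimum. The third entry is a 10.3 kcal/mol reaction energy at B3LYP-D3(BJ)/6-31G(d)//B3LYP-D3(BJ)/def2-SVP in the gas phase, in electronic energy, between the reactant and the product, each at its lowest located minimum. Outside that comparison, ωB97M-V/def2-TZVP, which benchmarks usually find more accurate, gives this step a barrier of 29.6 kcal/mol and a reaction energy of +17.6 kcal/mol on the same geometries.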